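How far does the computed barrier of the step below differ from one level of theory to another?

The step as drawn is `COC(=O)[N-:5]/[N+:9](C)=[N:6]/C.N#CC[C:2]#[CH:7]>>COC(=O)[N:5]1[N:9](C)[N:6](C)[C:2](CC#N)=[CH:7]1`. On the left stands the azimine `C/[N:6]=[N+:9](\C)[N-:5]C(=O)OC`, a chain of three nitrogens. N5 at one end bears the formal negative charge and the ester group. The central N9 bears the formal positive charge and a methyl group. N6 at the other end bears a second methyl group and is drawn with a double bond to N9. The partner `[CH:7]#[C:2]CC#N` has a terminal alkyne: C7 bears only its hydrogen, and C2 bears the methylene group that leads to the cyano group. Reading the two sides against each other, N6-C2 forms at the substituted alkyne carbon, and N5-C7 forms at the terminal one. N6-N9 drops to a single bond, and C2-C7 is drawn triple on the left and double on the right. The product `COC(=O)[N:5]1[CH:7]=[C:2](CC#N)[N:6](C)[N:9]1C` contains a five-membered ring of N5, N9, N6, C2 and C7, and the ester group and both methyl groups stay on their nitrogens. As drawn, from left to right, this step is a 1,3-dipolar cycloaddition of an azimine to an alkyne.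

The saddle point and the minima on both sides were optimised at B3LYP-D3(BJ)/def2-SVP, and every other level is a single point on those structures. Two questions are open. How high is the saddle point at each level, and what does each level give for the whole step?

Barriers are counted from the separated molecules; unless something else is named they are given in electronic energy, in the gas phase, at B3LYP-D3(BJ)/def2-SVP. The optimised saddle point stands at a 4.0 kcal/mol barrier at B3LYP-D3(BJ)/def2-SVP in the gas phase, in electronic energy, above the separated molecules. A single point with a second functional gives a 2.9 kcal/mol barrier at PBE0-D3(BJ)/def2-SVP//B3LYP-D3(BJ)/def2-SVP in the gas phase, in electronic energy, above the separated molecules. A single point with a third functional and another basis set gives a 10.1 kcal/mol barrier at ωB97X-D/6-311+G(d,p)//B3LYP-D3(BJ)/def2-SVP in the gas phase, in electronic energy, above the separated molecules.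

Now the far end of the path, the product with its closed ring. The level of the optimisation gives a -68.2 kcal/mol reaction energy at B3LYP-D3(BJ)/def2-SVP in the gas phase, in electronic energy, between the separate, relaxed molecules of the two sides. The second level gives a -76.7 kcal/mol reaction energy at PBE0-D3(BJ)/def2-SVP//B3LYP-D3(BJ)/def2-SVP in the gas phase, in electronic energy, between the separate, relaxed molecules of the two sides. The third level gives a -67.3 kcal/mol reaction energy at ωB97X-D/6-311+G(d,p)//B3LYP-D3(BJ)/def2-SVP in the gas phase, in electronic energy, between the separate, relaxed molecules of the two sides.

What remains is the size and direction of each shift in the barrier, taken in the same sequence of levels. Set against B3LYP-D3(BJ)/def2-SVP, PBE0-D3(BJ)/def2-SVP//B3LYP-D3(BJ)/def2-SVP lowers the barrier, counted from the separated molecules, by 1.1 kcal/mol, both in electronic energy in the gas phase. Set against B3LYP-D3(BJ)/def2-SVP, ωB97X-D/6-311+G(d,p)//B3LYP-D3(BJ)/def2-SVP raises the barrier, counted from the separated molecules, by 6.1 kcal/mol, both in electronic energy in the gas phase.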